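Which bonds change when this sulfine and this alkyne react, and how high is the barrier on the way?

Let us take it patiently and start with the bonds that have to be made and broken, with the drawing in front of us: `N#CC/[CH:7]=[S+:2]/[O-:6].CC(=O)[C:5]#[CH:1]>>CC(=O)[C:5]1=[CH:1][O:6][S:2][C@@H:7]1CC#N`.

Two bonds have to be made. C7-C5 is a new bond between the carbon of the sulfine and the inner carbon of the alkyne, the one that carries the acetyl group. O6-C1 is a new bond between the oxygen of the sulfine and the terminal carbon of the alkyne, the one that carries a hydrogen. On the drawing no bond goes away entirely; what is lost is bond order. C7-S2, a double bond on the left, drops to a single bond. C5-C1, a triple bond on the left, drops to a double bond.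

Now count the atoms of the new ring. The sulfine brings three of them, C7, S2 and O6, and the alkyne brings two, C5 and C1. Going round the drawn product we pass C5, C1, O6, S2 and C7 and arrive back at C5, so a five-membered ring closes. The alkyne has two different ends, and the drawing tells us which end meets which atom: C7 is joined to the carbon with the acetyl group, and O6 to the terminal carbon. On the left the sulfine carries a formal positive charge on S2 and a formal negative charge on O6; in the ring on the right both formal charges are gone. C7 keeps its hydrogen and its cyanomethyl group, and the product is drawn with a defined configuration at that carbon. The acetyl group and the cyano group stand outside the list of changing bonds.

The step drawn here, read from left to right, is a 1,3-dipolar cycloaddition of a sulfine (a thiocarbonyl oxide) to an alkyne.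

That leaves three things to find out. How high is the transition state? Where along the path does it lie? And do the bonds change together or one after the other?

Two conventions come in here. Unless something else is named, an energy here is an electronic energy at B3LYP-D3(BJ)/def2-SVP in the gas phase, and a barrier is counted from the complex of the two partners. The charges are IAO charges and the bond orders are of Wiberg's kind, in the IAO basis.

Take the place of the transition state. The transition state lies at 33% of the stretch of the path in which the bonds change, and judged by how far the bond changes have come, the transition state is early. In that structure, look at the two distances that carry the new bonds: at 33% of the stretch of the path in which the bonds change the electronic energy at B3LYP-D3(BJ)/def2-SVP in the gas phase is 13.8 kcal/mol above the complex of the two partners, with C7-C5 at 2.36 Å (bond order 0.26), O6-C1 at 1.97 Å (0.39). For the height of this point the calculation has a barrier of 13.8 kcal/mol in electronic energy above the complex of the two partners at B3LYP-D3(BJ)/def2-SVP in the gas phase. Beside it stands a barrier of 22.3 kcal/mol in electronic energy above the complex of the two partners at ωB97M-V/def2-TZVP//B3LYP-D3(BJ)/def2-SVP in the gas phase.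

Now the question of the sequence. Along the path the bonds change in one stage. Look at each new bond on its own: C7-C5 is half changed at 47% of the stretch of the path in which the bonds change, and O6-C1 is half changed at 43% of that stretch.

Then look at the same pair of distances once again: at 98% of the stretch of the path in which the bonds change the electronic energy at B3LYP-D3(BJ)/def2-SVP in the gas phase is 48.8 kcal/mol below the complex of the two partners, with C7-C5 at 1.54 Å (bond order 0.96), O6-C1 at 1.37 Å (1.08). At 98% of that stretch the path is not yet at its end: the energy there lies 18.7 kcal/mol above the minimum at the product end of the path. The step as a whole comes with a -67.5 kcal/mol reaction energy in electronic energy between the minima at the two ends of the path at B3LYP-D3(BJ)/def2-SVP in the gas phase. Oxidised sulfur needs a larger basis than def2-SVP. On the same geometries the more reliable ωB97M-V/def2-TZVP gives this step a reaction energy of -56.6 kcal/mol.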